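We start with what stands on the board: `C[Si](C)(C)C/[C:1]([CH-:3][N+:2]#[C:7]C)=[N:4]\C>>C[Si](C)(C)C[c:1]1[cH:3][n:2][c:7](C)[n:4]1C`. Let us read along the chain atom by atom. C7 carries a methyl group and is triple-bonded to N2, and N2 bears the formal positive charge. Next comes C3, with one hydrogen and the formal negative charge. C3 is joined to C1, and C1 carries the trimethylsilylmethyl group. C1 is double-bonded to N4, and N4 carries a methyl group of its own. So each end of the chain, C7 and N4, holds a methyl group, and the silicon stands one carbon away from C1.

As drawn, from left to right, this step is a ring closure of a C-imidoyl nitrile ylide to an imidazole.

The imidazole on the right is a five-membered ring. What has to happen on the way there? One bond forms, C7-N4, and that closes the ring. Around it the drawing shifts: C7-N2 goes from a triple to a double bond, C3-C1 rises to a double bond, and C1-N4 drops to a single bond. No atom is lost in the step.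

So we have our questions. How long is C7-N4 at the saddle point? How far has it come there, and where do the neighbouring bonds stand? Does charge move between N4 and C7 on the way up? Where does the saddle point lie between the two ends, how high is it, and where does the step end?

We take the geometry to begin with. The saddle point of this step has a single imaginary frequency of 128i cm-1. For the forming bond the optimised structure has C7-N4 measuring 2.64 Å at the transition state, against C7-N4 measuring 1.38 Å at the product end of the path.

How much bonding is there across that gap? We fix our terms here: bond orders are Wiberg bond orders in the IAO basis and charges are IAO charges, at B3LYP-D3(BJ)/def2-SVP. The calculation finds C7-N4 with a bond order of 0.16 at the transition state, and C7-N4 has covered 8% of the way to its product bond order. Along the chain we read C7-N2 with a bond order of 2.05, C1-N4 with a bond order of 1.72 and C3-C1 with a bond order of 1.12.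

Now the charges at the two ends of the new bond. At the carbon end we see a charge of 0.02 e on C7 at the reactant end of the path, then a charge of 0.07 e on C7 at the transition state. At the nitrogen end we see a charge of -0.33 e on N4 at the reactant end of the path, then a charge of -0.33 e on N4 at the transition state.

Where on the path are we, then? The transition state is early.

Now for the height. For the energies, what follows is electronic energy at ωB97M-V/def2-TZVP on geometries from B3LYP-D3(BJ)/def2-SVP in the gas phase wherever nothing else is named, with each barrier counted from the reactant at its lowest located minimum. The climb to the saddle point comes out as a barrier of 2.3 kcal/mol in electronic energy above the reactant at its lowest located minimum at ωB97M-V/def2-TZVP//B3LYP-D3(BJ)/def2-SVP in the gas phase. And the end of the step? The two sides are separated by a reaction energy in electronic energy between the separate, relaxed molecules of the two sides at ωB97M-V/def2-TZVP//B3LYP-D3(BJ)/def2-SVP in the gas phase that comes to -65.7 kcal/mol.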